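The reaction as drawn, `Fc1ccccc1[C:4]([CH:5]=[C:9]=[O:1])=[O:8].C1C[C:3](=[O:2])C1>>Fc1ccccc1[C:4]1=[CH:5][C:9](=[O:1])[O:2][C:3]2(CCC2)[O:8]1`, places an ortho-fluorophenyl ring on the ketone carbon C4, a single hydrogen on the neighbouring C5, and two ring methylene groups on the carbonyl carbon C3. The step drawn here, read from left to right, is a [4+2] cycloaddition of an alpha-oxoketene with a carbonyl compound to a 1,3-dioxin-4-one. The alpha-oxoketene `[O:1]=[C:9]=[CH:5][C:4](=[O:8])c1ccccc1F` runs from the ketone at C4, with O8 doubly bonded, through C5 to the ketene unit, where C5 is doubly bonded to C9 and C9 is doubly bonded to O1. Beyond C5 and O1, C9 bears nothing. The carbonyl compound `[O:2]=[C:3]1CCC1` is cyclobutanone: C3 stands in a four-membered ring and is doubly bonded to O2. Two bonds form, both between the two molecules. O8-C3 forms, linking the ketone oxygen to the carbonyl carbon of cyclobutanone. C9-O2 forms, linking the ketene carbon that bears O1 to the carbonyl oxygen of cyclobutanone. No bond breaks as drawn; existing bonds change their order instead. C3-O2 drops to a single bond, and so does O8-C4. C5-C9 drops to a single bond as well, and C4-C5 rises to a double bond. The product `[O:1]=[C:9]1[CH:5]=[C:4](c2ccccc2F)[O:8][C:3]2(CCC2)[O:2]1` holds one new six-membered ring, made up of C4, C5, C9, O2, C3 and O8. C3 now bears O2 and O8 and remains in the four-membered ring, so the two rings share that one carbon as a spiro centre. C9 bears O1 and O2 as a carbonyl carbon within the ring, and C4 bears the aryl ring, O8 and a double bond to C5, which retains its hydrogen. Electronic energies in the gas phase, barriers from the complex of the two partners; both levels on geometries from B3LYP-D3(BJ)/def2-SVP. The two molecules first bind to a complex that lies 3.2 kcal/mol below them at B3LYP/def2-SVP; from the separated molecules the saddle point stands at 5.3 kcal/mol: the barriers here count from the complex, where the climb starts. The depth of the complex is no sharp number here: in a double-zeta basis close partners borrow each other's basis functions, and that lowers both the complex and the transition state by a few kcal/mol against the separated molecules. This step's barrier is 8.5 kcal/mol at B3LYP/def2-SVP and 7.4 kcal/mol at B3LYP-D3(BJ)/def2-SVP: it moves by -1.1 kcal/mol. Of its class 248 steps are computed alike: for them that move has a median of -0.7 kcal/mol, and eight of ten lie between -1.7 kcal/mol and +1.4 kcal/mol: this step lies inside that span. For a next step of this class computed alike: add the class's median to the barrier at B3LYP/def2-SVP and allow for 2.1 kcal/mol: in eight of ten or more of these steps the sum lay that near the barrier at B3LYP-D3(BJ)/def2-SVP. For this step the sum is 7.8 kcal/mol and the barrier at B3LYP-D3(BJ)/def2-SVP 7.4 kcal/mol: 0.4 kcal/mol apart, within the allowance; without the median added the miss is 1.1 kcal/mol; this step is one of the 248 steps counted.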